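Let us begin with what sits on the reacting atoms of `CC(=O)/[CH:9]=[N+:4](/C)[O-:7].CO[C:8](C)=[CH2:3]>>CO[C@:8]1(C)[C@@H:9](C(C)=O)[N:4](C)[O:7][CH2:3]1`. C9 carries an acetyl group and one hydrogen, and N4 carries a methyl group. N4 bears the formal positive charge, and O7, bonded to N4, bears the formal negative charge. On the other partner, C8 carries a methoxy group and a methyl group, and C3 is a bare methylene end. As drawn, from left to right, this step is a 1,3-dipolar cycloaddition of a nitrone to an alkene. The bonds C9-C8 and O7-C3 form. C9-N4 drops to a single bond, and C8-C3 drops to a single bond as well. The drawn product is a ring of five atoms, with N4 and O7 as neighbours.

The saddle point of this step and the minima on both sides come from an optimisation at B3LYP-D3(BJ)/def2-SVP, and every other level we discuss is a single point on those structures. At the saddle point the reacting atoms form a ring of five atoms, in the exo arrangement, with the carbonyl group on C9 s-trans. Endo and exo go by the alkene's methyl group here, and not by its ether group. Now our questions. How high is the barrier at the level that found the geometry? What do the other two levels give on the same structures? What reaction energy goes with each level? And which way, and by how much, does each of the other barriers differ from the barrier at the geometry's own level?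

For what comes now, unless the sentence names something else, read every energy as electronic energy at B3LYP-D3(BJ)/def2-SVP in the gas phase and every barrier as measured from the separated molecules. We start at the geometry's own level, where the calculation finds a 15.2 kcal/mol barrier above the separated molecules, in electronic energy at B3LYP-D3(BJ)/def2-SVP in the gas phase. Beside it on the whiteboard we write a 19.1 kcal/mol barrier above the separated molecules, in electronic energy at M06-2X/6-311+G(d,p)//B3LYP-D3(BJ)/def2-SVP in the gas phase. The third entry on our board is a 14.7 kcal/mol barrier above the separated molecules, in electronic energy at PBE0-D3(BJ)/def2-SVP//B3LYP-D3(BJ)/def2-SVP in the gas phase.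

Now the reaction energies, in the same order of levels. Taking the step from left to right, we begin with a -19.7 kcal/mol reaction energy between the separate, relaxed molecules of the two sides, in electronic energy at B3LYP-D3(BJ)/def2-SVP in the gas phase. Next to it we place a -26.7 kcal/mol reaction energy between the separate, relaxed molecules of the two sides, in electronic energy at M06-2X/6-311+G(d,p)//B3LYP-D3(BJ)/def2-SVP in the gas phase. The third value on the board is a -26.3 kcal/mol reaction energy between the separate, relaxed molecules of the two sides, in electronic energy at PBE0-D3(BJ)/def2-SVP//B3LYP-D3(BJ)/def2-SVP in the gas phase.

That leaves the barriers set against the geometry's own level. We keep the same order of levels, and going from B3LYP-D3(BJ)/def2-SVP to M06-2X/6-311+G(d,p)//B3LYP-D3(BJ)/def2-SVP, in electronic energy in the gas phase, raises the barrier, counted from the separated molecules, by 3.9 kcal/mol. For the remaining level, going from B3LYP-D3(BJ)/def2-SVP to PBE0-D3(BJ)/def2-SVP//B3LYP-D3(BJ)/def2-SVP, in electronic energy in the gas phase, moves the barrier, counted from the separated molecules, by 0.5 kcal/mol: the two values count as about the same.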